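`C[C@H](C1CC1)[c:1]1[n:5][s:2][c:8](=O)[o:6]1>>C[C@H](C1CC1)[C:1]#[N+:5][S-:2].O=[C:8]=[O:6]`

`C[C@@H](C(=O)C(F)(F)F)[c:1]1[n:5][s:2][c:8](=O)[o:6]1>>C[C@@H](C(=O)C(F)(F)F)[C:1]#[N+:5][S-:2].O=[C:8]=[O:6]`

Read from left to right, both reactions drawn here are of one class: each is a loss of carbon dioxide from a 1,3,4-oxathiazol-2-one to a nitrile sulfide.

Both the cyclopropyl member and the trifluoroacetyl member start from the same heterocycle, a five-membered ring of carbon, nitrogen, sulfur, carbon and oxygen atoms. By the labels, C1 is bonded to N5, N5 to S2, S2 to C8, C8 to O6, and O6 to C1, and C8 also carries a carbonyl oxygen outside the ring. Two ring bonds break, C1-O6 and S2-C8, and no new bond forms. The nitrogen-sulfur bond remains. The products are drawn with C1-N5 as a triple bond and C8-O6 as a double bond. C8, O6 and the carbonyl oxygen leave as carbon dioxide. The other product retains the chain of C1, N5 and S2, with a formal positive charge on N5 and a formal negative charge on S2. In both members, C1 carries a side-chain carbon bearing a methyl group and a hydrogen. That carbon also bears the one group that is changed: a cyclopropyl ring in the cyclopropyl member, a trifluoroacetyl group in the trifluoroacetyl member. The changed group stands on no reacting atom; its point of attachment is the carbon next to C1.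

At 1.0 kcal/mol or less a gap counts as too close to call; no structure is optimised anew for either level: the geometries are those of B3LYP-D3(BJ)/def2-SVP; every barrier below is an electronic energy in the gas phase; either member's barrier starts from the reactant at its lowest located minimum. At B3LYP-D3(BJ)/def2-SVP the barrier is 32.5 kcal/mol for the cyclopropyl member and 34.6 kcal/mol for the trifluoroacetyl member, a gap of 2.1 kcal/mol with the cyclopropyl member as the lower. For the cyclopropyl member the barrier at B3LYP-D3(BJ)/def2-TZVP is 31.9 kcal/mol, for the trifluoroacetyl member it is 34.6 kcal/mol; between the two lies a gap of 2.7 kcal/mol, the cyclopropyl member being the lower. Going from B3LYP-D3(BJ)/def2-SVP to B3LYP-D3(BJ)/def2-TZVP, the barrier of the cyclopropyl member moves by -0.6 kcal/mol, that of the trifluoroacetyl member by 0.0 kcal/mol; the gap, the trifluoroacetyl member's barrier less the cyclopropyl member's, goes from +2.1 kcal/mol to +2.7 kcal/mol: a move of 0.6 kcal/mol. With 189 pairs of 157 reactions of this class counted, a single barrier moves by a median of 0.6 kcal/mol, the gap of a pair by a median of 0.2 kcal/mol, signs left aside; eight of ten gaps keep within 0.4 kcal/mol; the order that is called at B3LYP-D3(BJ)/def2-SVP, in 73 pairs, stands at B3LYP-D3(BJ)/def2-TZVP in 72, is turned round in none and is too close to call in 1; this pair is among those counted. Should a further pair of this class come up, the gap at B3LYP-D3(BJ)/def2-TZVP is estimated as the gap at B3LYP-D3(BJ)/def2-SVP, plus or minus 0.4 kcal/mol in eight cases of ten; a single barrier is another matter: its median move, 0.6 kcal/mol, is at least twice the gap's, 0.2 kcal/mol; the 0.4 kcal/mol comes from the spread of the gaps' moves and holds nothing of the error of either level. This pair's own move of the gap, 0.6 kcal/mol, lies beyond the 0.4 kcal/mol of eight in ten; the pair's order holds: the cyclopropyl member has the lower barrier at B3LYP-D3(BJ)/def2-SVP and at B3LYP-D3(BJ)/def2-TZVP.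

How often such an estimate holds was counted on some computed cases of the class; for further cases it may hold less often.

Outside that comparison, on the same geometries, the more reliable ωB97M-V/def2-TZVP gives barriers of 42.0 kcal/mol for the trifluoroacetyl member and 39.0 kcal/mol for the cyclopropyl member.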